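I begin with the forecaster's first thought, and with the drawing under it: `c1cc(CO[C@@H]2[C@H]([C@@H](CN[C@@H]2C[C:4]#[CH:9])O)O)ccc1.COc1ccc(cc1)[N:5]=[N+:1]=[N-:7]>>[C@@H]1([C@H](O)[C@H]([C@@H](C[c:4]2[n:7][n:1][n:5]([cH:9]2)-c2ccc(cc2)OC)NC1)OCc1ccccc1)O`. The drawing shows a cycloaddition of an azide to a terminal alkyne that gives the 1,4-triazole. The forecaster was shown the structures, the bonds that change, the method and the questions, but no number. The forecaster reasoned that bending the azide and the alkyne out of linearity would be the main cost. It reasoned that the triazole would not have developed enough at the saddle point to repay that cost. The forecaster concluded that the strong overall release of energy would do little for the barrier.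

Before going on, I read the drawing for myself. The anisyl azide carries its azide on N5, and N1 stands between N5 and N7. In the substrate, C9 is the terminal alkyne carbon. C4 carries a methylene group that links it to the ring. That ring has six members, one of them a nitrogen. It bears two hydroxyl groups and a benzyl ether. Two bonds must form: C9-N5 and C4-N7.

Back to the forecaster and the barrier. The forecaster judged that the alkyl-bearing alkyne would offer no electronic help. It thought the methoxy group should hardly change the barrier. The forecaster assumed that the ring, the hydroxyl groups and the benzyl ether would act through weak contacts. It expected those contacts to hold the partners together and to be partly lost at the saddle point. The forecaster concluded with one figure for the barrier.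

Then the geometry. The forecaster reasoned that N7 would be unhindered, and mistakenly took it to carry the most nucleophilic lone pair, which in an azide is on the substituted nitrogen, here N5. It expected C4-N7 to be the shorter forming bond, even with the side chain on C4. The forecaster thought N5 would be more encumbered and conjugated with the ring. It expected C9-N5 to be the longer one, despite the open terminal carbon.

I turn to the calculation. Behind the energies and geometries stands OrbMol v2, which is a neural network potential. The potential was built to copy ωB97M-V with def2-TZVPD. A small network trained on similar steps at the potential's target DFT level corrected geometries and energies alike. I fix the convention: gas-phase electronic energy is meant, counted from the complex of the two partners. I write down the overall energy of the step, and the calculation puts it at a -72.4 kcal/mol reaction energy, between the two end minima. Next comes a 24.3 kcal/mol barrier. The blind forecast of 22.0 kcal/mol for the barrier lies 2.3 kcal/mol under the calculated value. Only one starting arrangement and conformer of the partners was followed.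

Now the bonds, one picture at a time. I need a scale for them: bond orders (Wiberg) and charges were computed with GFN2-xTB. The saddle point has a bond order of 2.59 for C9-C4. The azide nitrogens show a bond order of 1.44 for N5-N1 and a bond order of 2.07 for N1-N7. The two new bonds show a bond order of 0.24 for C9-N5 and a bond order of 0.26 for C4-N7.

Last come the distances. The optimised product has C9-N5 measuring 1.35 Å at the path's end and a C4-N7 distance of 1.36 Å at the product end of the path. For the saddle point I take the new bonds one at a time. I find a C9-N5 separation of 2.14 Å in the transition structure. The guess of 2.22 Å for C9-N5 is 0.08 Å longer than the calculated value. The other new bond stands at a C4-N7 distance of 2.15 Å at the transition state. The forecast of 2.13 Å for C4-N7 is 0.02 Å shorter than the calculated value.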